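`C=[C:1]1[O:9][CH:5](O)[O:2]1`

Four atoms carry every change in this step: C1, O9, C5 and O2, which at the saddle point form a ring of four reacting atoms. The starting molecule is `C=[C:1]1[O:9][CH:5](O)[O:2]1`. C1 bears a methylene group outside the ring, and C5 bears a hydroxyl group and a hydrogen atom.

What has to happen to reach `O[CH:5]=[O:9]` and `C=[C:1]=[O:2]`? C5-O2 breaks and C1-O9 breaks. C5-O9 rises to a double bond, and C1-O2 rises to a double bond. One molecule gives two fragments: C5 and O9 leave with the hydroxyl group, while C1 and O2 stay with the methylene group.

How high is the climb to that saddle point? An energy needs its convention stated, and here barriers are counted from the minimum at the reactant end of the path; unless something else is named they are given in electronic energy, in the gas phase, at B3LYP-D3(BJ)/def2-SVP. The saddle point and the minima on both sides were optimised there, and for them the calculation gives a barrier in electronic energy above the minimum at the reactant end of the path at B3LYP-D3(BJ)/def2-SVP in the gas phase that comes to 27.1 kcal/mol. Between the two ends it gives a reaction energy of -15.3 kcal/mol in electronic energy between the minima at the two ends of the path at B3LYP-D3(BJ)/def2-SVP in the gas phase.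

How do these numbers move when the same structures are evaluated elsewhere? The nearest relative by name comes next. For it the calculation gives a barrier in electronic energy above the minimum at the reactant end of the path at B3LYP/def2-SVP//B3LYP-D3(BJ)/def2-SVP in the gas phase that comes to 27.5 kcal/mol. Set against the starting value, in electronic energy in the gas phase, the change from B3LYP-D3(BJ)/def2-SVP to B3LYP/def2-SVP//B3LYP-D3(BJ)/def2-SVP moves the barrier, counted from the minimum at the reactant end of the path, by 0.4 kcal/mol, which counts as about the same. The calculation also gives a reaction energy of -15.7 kcal/mol in electronic energy between the minima at the two ends of the path at B3LYP/def2-SVP//B3LYP-D3(BJ)/def2-SVP in the gas phase.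

What comes with a different name in both parts? The calculation then gives a barrier in electronic energy above the minimum at the reactant end of the path at M06-2X/def2-TZVP//B3LYP-D3(BJ)/def2-SVP in the gas phase that comes to 32.2 kcal/mol. According to the calculation, in electronic energy in the gas phase, the change from B3LYP-D3(BJ)/def2-SVP to M06-2X/def2-TZVP//B3LYP-D3(BJ)/def2-SVP raises the barrier, counted from the minimum at the reactant end of the path, by 5.0 kcal/mol. For the two ends it finds a reaction energy of -10.9 kcal/mol in electronic energy between the minima at the two ends of the path at M06-2X/def2-TZVP//B3LYP-D3(BJ)/def2-SVP in the gas phase.

One name remains, again a single point on the same structures. What does it give for the two fragments and for the climb? For the ends of the path the calculation yields a reaction energy of -12.3 kcal/mol in electronic energy between the minima at the two ends of the path at ωB97M-V/def2-TZVP//B3LYP-D3(BJ)/def2-SVP in the gas phase. For the saddle point it yields a barrier in electronic energy above the minimum at the reactant end of the path at ωB97M-V/def2-TZVP//B3LYP-D3(BJ)/def2-SVP in the gas phase that comes to 29.4 kcal/mol. Against the level of the geometries, the calculation finds that in electronic energy in the gas phase, the change from B3LYP-D3(BJ)/def2-SVP to ωB97M-V/def2-TZVP//B3LYP-D3(BJ)/def2-SVP raises the barrier, counted from the minimum at the reactant end of the path, by 2.3 kcal/mol.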